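Exam question: for the reaction `C[C:2]#[N+:7][O-:3].COc1ccc([N:4]=[C:5]=O)cc1>>COc1ccc(-[n:4]2[c:2](C)[n:7][o:3][c:5]2=O)cc1`, trace the path from the reactant end to the product end and state where the transition state lies and how high the barrier is.

The bonds change in a ring of five atoms: C2, N7, O3, C5 and N4. Three of them come from the left-hand partner as drawn: C2, which carries the methyl group, is triple-bonded to N7, which bears a positive formal charge, and N7 is joined to O3, which bears a negative one. The other two come from the second partner: N4 carries the methoxyphenyl ring and is double-bonded to C5, and C5 holds a further oxygen as a carbonyl group. Two bonds form, C2-N4 and O3-C5, and they close the ring. N4-C5 drops to a single bond. C2-N7 is drawn triple on the left and double in the ring on the right, and both formal charges are gone from the drawing of the product. In that ring the methyl group stands on C2, the methoxyphenyl ring on N4 and the carbonyl oxygen on C5. O3 links N7 to C5, and N4 links C2 to C5.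

The step drawn here, read from left to right, is a 1,3-dipolar cycloaddition of a nitrile oxide to an isocyanate. The path runs in one stage. Unless something else is named, barriers are counted from the complex of the two partners and given in electronic energy, in the gas phase, at B3LYP-D3(BJ)/def2-SVP. The charges are IAO charges and the bond orders are of Wiberg's kind, in the IAO basis.

The atoms to watch are the two pairs that join, C2 with N4 and O3 with C5. 4% of the way along the stretch of the path in which the bonds change, the electronic energy at B3LYP-D3(BJ)/def2-SVP in the gas phase lies 19.1 kcal/mol above the complex of the two partners; C2-N4 measures 2.48 Å (bond order 0.04), O3-C5 measures 2.30 Å (0.10).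

Where does the transition state lie? The transition state is reached at 32% of the stretch of the path in which the bonds change. Which distances do C2-N4 and O3-C5 have at that point? 32% of the way along the stretch of the path in which the bonds change, the electronic energy at B3LYP-D3(BJ)/def2-SVP in the gas phase lies 26.5 kcal/mol above the complex of the two partners; C2-N4 measures 2.19 Å (bond order 0.24), O3-C5 measures 2.04 Å (0.28).

How high is the barrier? The calculation gives a 26.5 kcal/mol barrier at B3LYP-D3(BJ)/def2-SVP in the gas phase, in electronic energy, above the complex of the two partners, and beside it stands a 25.8 kcal/mol barrier at ωB97M-V/def2-TZVP//B3LYP-D3(BJ)/def2-SVP in the gas phase, in electronic energy, above the complex of the two partners.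

How far have the bond changes come at the transition state? Judged by how far the bond changes have come at the transition state, 24% on average (under 40% early, over 60% late), the transition state is early; the per cent of the stretch says where it lies on the way, which is another measure.

Turn again to C2-N4 and O3-C5. 97% of the way along the stretch of the path in which the bonds change, the electronic energy at B3LYP-D3(BJ)/def2-SVP in the gas phase lies 31.6 kcal/mol below the complex of the two partners; C2-N4 measures 1.49 Å (bond order 1.05), O3-C5 measures 1.43 Å (0.96). From the point at 97% of that stretch the energy has 10.5 kcal/mol yet to fall to the minimum at the product end of the path. The step has a -42.1 kcal/mol reaction energy at B3LYP-D3(BJ)/def2-SVP in the gas phase, in electronic energy, between the minima at the two ends of the path.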